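A: Start with what is drawn. The reactant is `[H]/N=C(\C)[NH:8][O:7][CH2:9]C`. N8 carries one hydrogen, sits on the amidine carbon that also bears a methyl group and the imine nitrogen, and is bonded to O7. O7 in turn holds the ethyl group through its methylene carbon C9.

B: And the product?

A: `[H]/N=C(\C)[N@H+:8]([O-:7])[CH2:9]C`. The ethyl group now sits on N8, which has four substituents and a formal positive charge. O7 keeps only its bond to N8 and has a formal negative charge. So C9-N8 forms and C9-O7 breaks, while O7 and N8 stay joined as drawn.

B: C9 moves between two neighbouring atoms, then. What would one expect from the structures alone?

A: The forecaster reasoned that C9 would have to bridge O7 and N8 in a three-membered arrangement. It reasoned that a saturated carbon could not keep good overlap with both heteroatoms at once, so the cost should be large. The forecaster argued that N8 would give up its lone pair and its conjugation with the imine. It thought that separated charges would get no help from a solvent, and that a primary carbon would give little support to developing charge or radical character. The step was expected to run strongly toward higher energy.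

B: And the position of the summit?

A: The forecaster inferred that the transition state should look like the product. It reasoned that the carbon-oxygen bond would have to loosen to free the ethyl carbon, so that bond should change ahead of the carbon-nitrogen bond. The forecaster pictured a staged motion, with cleavage expected to come and then closure.

B: Then follow the path. Conventions, please.

A: For the energies, unless something else is named, an energy here is an electronic energy at B3LYP-D3(BJ)/def2-SVP in the gas phase, and a barrier is counted from the minimum at the reactant end of the path. For the bonds, by bond order is meant the Wiberg bond order in the IAO basis.

B: Where do the two distances from C9 stand partway up?

A: 29% into the stretch of the path in which the bonds change, the electronic energy at B3LYP-D3(BJ)/def2-SVP in the gas phase stands at 62.2 kcal/mol above the minimum at the reactant end of the path; C9-N8 is 2.00 Å long (bond order 0.10), C9-O7 is 1.78 Å long (0.73).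

B: Next I want the same two distances at the top of the profile.

A: 63% into that stretch the energy stands at 75.2 kcal/mol; C9-N8 is 1.87 Å long (bond order 0.44), C9-O7 is 1.90 Å long (0.37).

B: So the height of the summit is fixed.

A: The path's own level gives a barrier of 75.2 kcal/mol in electronic energy above the minimum at the reactant end of the path at B3LYP-D3(BJ)/def2-SVP in the gas phase. A single-point energy on the same geometries yields a barrier of 74.7 kcal/mol in electronic energy above the minimum at the reactant end of the path at ωB97M-V/def2-TZVP//B3LYP-D3(BJ)/def2-SVP in the gas phase.

B: How does that compare with the estimate made from the structures?

A: On the height, the blind forecast of 52.0 kcal/mol for the barrier in electronic energy above the minimum at the reactant end of the path at B3LYP-D3(BJ)/def2-SVP in the gas phase lies 23.2 kcal/mol under the calculated value.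

B: And the place of the summit?

A: The blind forecast that the transition state would be late does not hold: judged by how far the bond changes have come, the transition state is central.

B: Does C9 travel in separate phases?

A: As to the form of the profile: the forecast that the path would run in two stages does not hold: the path runs in one stage.

B: That leaves the sequence of the two bonds.

A: Here the forecast that C9-O7 would change before C9-N8 along the path has the numbers leaning in its favour: the bond orders put C9-O7 ahead, though the lead is not wide enough on every measure for a firm call.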